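`N[O:9][C@H:4](O)[CH2:2][NH2:5]`

Student: What happens to the bonds in this step, and how high is its barrier?

Tutor: Let us begin with the drawing, group by group. C4 carries a hydroxyl group and also the aminooxy group, which is bonded to it through O9. Right next to it sits C2, a methylene carbon, and C2 carries the amino group through N5. The step as drawn is `N[O:9][C@H:4](O)[CH2:2][NH2:5]>>N[O:9][CH2:2][C@H:4](O)[NH2:5]`. Compare the two sides. Two bonds form, C4-N5 and C2-O9, and two break, C4-O9 and C2-N5, so the amino group ends on C4 and the aminooxy group ends on C2. At the transition state the reacting atoms form a ring of four atoms.

What could one foresee from that alone? The forecaster reasoned that the lone pair of the hydroxyl group on C4 should help as C4-O9 stretches. It reasoned that N5 would bridge toward C4 with the loosening of C4-O9 running ahead of C4-N5. It expected O9 to swing over to C2 only after this, with C2-N5 letting go at that stage. The forecaster concluded that the path would have two stages because the two halves of the exchange would not run at once. The forecaster judged that the transition state would be central because the exchange would be symmetric in kind and the two ends would be close in energy. The forecaster reasoned that pulling O9 off C4 without full compensation would cost energy, and that the hydroxyl group would repay only part of it.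

Now for the calculation. What follows is electronic energy at B3LYP-D3(BJ)/def2-SVP in the gas phase wherever nothing else is named, with each barrier counted from the minimum at the reactant end of the path. The charges are IAO charges and the bond orders are of Wiberg's kind, in the IAO basis.

Where does the transition state lie? The transition state comes at 54% of the stretch of the path in which the bonds change. On its position, the blind forecast that the transition state would be central holds: judged by how far the bond changes have come at the transition state, 50% on average (under 40% early, over 60% late), the transition state is central; the per cent of the stretch says where it lies on the way, which is another measure.

Take the four bonds on C2 and C4 at that point: 54% into the stretch of the path in which the bonds change, the electronic energy at B3LYP-D3(BJ)/def2-SVP in the gas phase stands at 93.2 kcal/mol above the minimum at the reactant end of the path; C4-N5 is 1.87 Å long (bond order 0.48), C2-O9 is 2.04 Å long (0.30), C4-O9 is 2.20 Å long (0.19), C2-N5 is 1.79 Å long (0.57).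

How high is the barrier? The calculation gives a barrier of 96.7 kcal/mol in electronic energy above the minimum at the reactant end of the path at ωB97M-V/def2-TZVP//B3LYP-D3(BJ)/def2-SVP in the gas phase. Beside it stands a barrier of 93.2 kcal/mol in electronic energy above the minimum at the reactant end of the path at B3LYP-D3(BJ)/def2-SVP in the gas phase. The blind forecast of 48.0 kcal/mol for the barrier in electronic energy above the minimum at the reactant end of the path at B3LYP-D3(BJ)/def2-SVP in the gas phase came out 45.2 kcal/mol too low.

Do the bonds change together or one after the other? Along the path C2-O9 lags behind C4-O9. In numbers, C4-O9 reaches half of its change at 33% of the stretch of the path in which the bonds change, and C2-O9 reaches half of its change at 65% of that stretch. The sequence at C4 comes next: the blind forecast that C4-O9 would change before C4-N5 along the path holds: along the path C4-O9 changes before C4-N5. The forecast that the path would run in two stages does not hold: along the path the bonds change in one stage.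

For C4-N5 and C2-O9, look at a second point: 97% into the stretch of the path in which the bonds change, the electronic energy at B3LYP-D3(BJ)/def2-SVP in the gas phase stands at 23.7 kcal/mol above the minimum at the reactant end of the path; C4-N5 is 1.53 Å long (bond order 0.94), C2-O9 is 1.56 Å long (0.88), C4-O9 is 2.39 Å long (0.02), C2-N5 is 2.20 Å long (0.05).

At 97% of that stretch the path is not yet at its end: the energy there lies 22.4 kcal/mol above the minimum at the product end of the path. Then comes a reaction energy in electronic energy between the minima at the two ends of the path at B3LYP-D3(BJ)/def2-SVP in the gas phase that comes to 1.3 kcal/mol.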